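`[Cl:8][C:9][Cl:2].CN(C)C(=O)[C:6]#[CH:1]`

The forecaster thought of C9 at once as an electrophile carrying an empty p orbital. The forecaster judged the triple bond to be electron-poor because of the amide carbonyl on C6. The forecaster reasoned that an electrophile meeting such a triple bond should face a real barrier. It reasoned that a stiff pi system would add to that barrier. The forecaster assumed that a reactive carbene and an exothermic addition should give an early transition state. It expected both forming bonds to be still long at that point, with the triple bond hardly touched. It reasoned that the two new bonds would develop at different rates. The forecaster expected the terminal carbon C1 to carry the largest occupied-orbital coefficient. It expected C9-C1 to be the shorter distance at the transition state, and it expected C9-C6 to be the longer one because the amide group on C6 would shield that carbon.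

Now I read the drawing for myself.

The step drawn here, read from left to right, is an addition of a singlet carbene to an alkyne (a cyclopropene forms).

Partner A is `[Cl:8][C:9][Cl:2]`, which bears Cl2, Cl8 and C9, and partner B is `[CH:1]#[C:6]C(=O)N(C)C`, which bears C1 and C6.

The dimethylamide group stands on C6. A hydrogen stands on C1. Two bonds must form, C9-C1 and C9-C6. The product holds a three-membered ring. Both chlorines stay on the carbene carbon. The triple bond of the alkyne is drawn as a double bond in the product. That fixes the atoms I have to watch.

What does the route look like? The path has a single stage, with a single imaginary frequency of 256i cm-1.

I take the bond to the terminal carbon next. The optimised structure has C9-C1 measuring 2.26 Å at the transition state. The forecast of 2.25 Å for C9-C1 came out 0.01 Å too short, which counts as a hit.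

Now the bond to the carbon with the amide group. The same structure has C9-C6 measuring 2.68 Å. The forecast of 2.60 Å for C9-C6 came out 0.08 Å too short, which counts as a hit.

I want the other end of the path too. There the ring stands, with C9-C1 measuring 1.46 Å at the product end of the path and C9-C6 measuring 1.46 Å.

Which motion carries the saddle point? Of the stretching of the two forming bonds in the imaginary mode, C9-C1 makes up 80%.

Distances are settled, so I move on to the electrons. For those, bond orders are Wiberg bond orders in the IAO basis and charges are IAO charges, at B3LYP-D3(BJ)/def2-SVP. The forming bonds show a bond order of 0.23 for C9-C1 at the transition state and a bond order of 0.17 for C9-C6. Between the alkyne carbons I find a bond order of 2.60 for C1-C6. Around the carbene carbon I find a bond order of 1.20 for Cl8-C9 and a bond order of 1.28 for C9-Cl2.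

I put those on a scale of progress. C9-C1 stands at 22% of its change in bond order, and C9-C6 stands at 16% of its change in bond order. On average the two forming bonds stand at 19% of their change in bond order, with a synchronicity of 0.85 at the transition state.

Where on the path does this saddle point stand? The blind forecast that the transition state would be early holds: the transition state is early.

What about charge? Partner A has taken up 0.08 e of charge at the transition state, and partner B has given up 0.08 e of charge at the transition state. Atom by atom, I note -0.17 e on C1 at the reactant end of the path and then -0.13 e on C1 at the transition state.

Now the frontier orbitals. Partner A has the HOMO of partner A at -7.1 eV at B3LYP-D3(BJ)/def2-SVP and the LUMO of partner A at -3.4 eV at B3LYP-D3(BJ)/def2-SVP. Partner B has the HOMO of partner B at -6.8 eV at B3LYP-D3(BJ)/def2-SVP and the LUMO of partner B at -0.9 eV at B3LYP-D3(BJ)/def2-SVP. The gap from the HOMO of partner A to the LUMO of partner B at B3LYP-D3(BJ)/def2-SVP, 6.2 eV, is larger than the gap from the HOMO of partner B to the LUMO of partner A at B3LYP-D3(BJ)/def2-SVP, 3.4 eV.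

Only at this point do I need energies. What follows is electronic energy at B3LYP-D3(BJ)/def2-TZVP on geometries from B3LYP-D3(BJ)/def2-SVP in the gas phase wherever nothing else is named, with each barrier counted from the separated molecules.

What does the deformation cost? The electronic distortion energy of partner A at B3LYP-D3(BJ)/def2-SVP in the gas phase, 0.2 kcal/mol, is smaller than that of partner B, 2.4 kcal/mol. Against that cost I set an electronic interaction energy of -6.5 kcal/mol between the two distorted partners at the transition state at B3LYP-D3(BJ)/def2-SVP in the gas phase.

How much does the whole step release? The calculation gives a reaction energy in electronic energy between the separate, relaxed molecules of the two sides at B3LYP-D3(BJ)/def2-TZVP//B3LYP-D3(BJ)/def2-SVP in the gas phase that comes to -63.6 kcal/mol.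

Two barriers remain, and I write them down one at a time. I start with a barrier in electronic energy above the complex of the two partners at B3LYP-D3(BJ)/def2-TZVP//B3LYP-D3(BJ)/def2-SVP in the gas phase that comes to 2.5 kcal/mol. I finish with a barrier in electronic energy above the separated molecules at B3LYP-D3(BJ)/def2-TZVP//B3LYP-D3(BJ)/def2-SVP in the gas phase that comes to -1.7 kcal/mol. The blind forecast of 10.0 kcal/mol for the barrier in electronic energy above the separated molecules at B3LYP-D3(BJ)/def2-TZVP//B3LYP-D3(BJ)/def2-SVP in the gas phase came out 11.7 kcal/mol too high.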